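`C[Si](C)(C)[C@H:7]1[CH:4]=[CH:5][O:1]1>>C[Si](C)(C)/[CH:7]=[CH:4]/[CH:5]=[O:1]`

`Brc1ccc([C@@H:7]2[CH:4]=[CH:5][O:1]2)cc1>>Brc1ccc(/[CH:7]=[CH:4]/[CH:5]=[O:1])cc1`

Each of the two reactions drawn here, read from left to right, is a four-electron ring opening of a 2H-oxete.

What stays the same in both reactions is the ring: four members, three carbons and one oxygen, with one carbon-carbon double bond. The labels run alike in the two molecules. O1 is bonded to C5 and to C7, and C4 is bonded to C5 and to C7. C5 and C4 share the double bond and carry one hydrogen each. C7 is the saturated ring carbon, carrying one hydrogen and one substituent. The drawing has one bond breaking, the same in both: O1-C7 breaks, and the ring opens. O1-C5 rises to a double bond, C4-C7 rises to a double bond, and C5-C4 drops to a single bond.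

The one group that is changed stands directly on C7, an atom that loses a bond. In the trimethylsilyl member it is a silicon atom carrying three methyl groups, attached to C7 through the silicon. In the 4-bromophenyl member it is a benzene ring attached to C7 through one ring carbon, with bromine on the ring carbon opposite. Each product is an open chain with an aldehyde at C5, and its C4-C7 double bond is drawn trans.

All barriers here are electronic energies in the gas phase; the geometries come from B3LYP-D3(BJ)/def2-SVP for both levels; for either member a barrier is the height above the reactant at its lowest located minimum; two barriers that lie 1.0 kcal/mol or less apart count as too close to call.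

The trimethylsilyl member's barrier stands at 25.4 kcal/mol and the 4-bromophenyl member's at 16.5 kcal/mol at B3LYP-D3(BJ)/def2-SVP: the 4-bromophenyl member has the lower barrier, by 8.9 kcal/mol.

The trimethylsilyl member comes to a barrier of 28.3 kcal/mol at ωB97M-V/def2-TZVP, the 4-bromophenyl member to one of 20.9 kcal/mol: the 4-bromophenyl member has the lower barrier, by 7.4 kcal/mol.

Between B3LYP-D3(BJ)/def2-SVP and ωB97M-V/def2-TZVP the two barriers move by +2.9 kcal/mol (the trimethylsilyl member) and +4.4 kcal/mol (the 4-bromophenyl member); with its sign, as the 4-bromophenyl member's barrier less the trimethylsilyl member's, the gap reads -8.9 kcal/mol and then -7.4 kcal/mol: a move of 1.5 kcal/mol.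

With 368 pairs of 264 reactions of this class counted, barriers move by 3.5 kcal/mol in the median, gaps by 0.3 kcal/mol, each taken without its sign; in eight of ten pairs the gap moves by 1.5 kcal/mol at most; of the 296 pairs whose gap is called at B3LYP-D3(BJ)/def2-SVP, the order at ωB97M-V/def2-TZVP is the same in 279, the reverse in none and too close to call in 17; the count takes in this pair too.

If a further pair of this class is in question, carry the gap over from B3LYP-D3(BJ)/def2-SVP to ωB97M-V/def2-TZVP unchanged and allow 1.5 kcal/mol, which covers eight cases of ten; a single barrier is another matter: its median move, 3.5 kcal/mol, is at least twice the gap's, 0.3 kcal/mol; these numbers leave aside how near either level comes to the truth.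

This pair's own move of the gap, 1.5 kcal/mol, lies within the 1.5 kcal/mol that covers eight cases of ten; the pair's order holds: the 4-bromophenyl member has the lower barrier at B3LYP-D3(BJ)/def2-SVP and at ωB97M-V/def2-TZVP.

How often such an estimate holds was counted on some computed cases of the class; for further cases it may hold less often.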